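`C[C:3]#[N+:7][N-:9]/[CH:5]=[N:2]/c1cccc(C(F)(F)F)c1`

How far has the C3-N2 bond come at the top of the climb from this open chain to a ring? I start with the drawing: `C[C:3]#[N+:7][N-:9]/[CH:5]=[N:2]/c1cccc(C(F)(F)F)c1>>C[c:3]1[n:7][n:9][cH:5][n:2]1-c1cccc(C(F)(F)F)c1`.

The step drawn here, read from left to right, is a ring closure of an N-imidoyl nitrile imine to a 4H-1,2,4-triazole.

I read the left side atom by atom. C3 carries a methyl group and a triple bond to N7. N7 bears the formal plus charge and N9 the formal minus charge. N9 is joined to C5, and C5 holds a double bond to N2. N2 carries the aryl ring with its trifluoromethyl group.

Now the right side. The product ring has five atoms: C3, N7, N9, C5 and N2. One new bond closes it, C3-N2. No bond has to break. C5-N2 drops to a single bond, N9-C5 rises to a double bond, and C3-N7 ends as a double bond.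

That leaves me three questions. How wide is the opening at the saddle point? How far has each bond moved there? How high is the climb?

I take the opening. The saddle point has a C3-N2 distance of 2.45 Å at the transition state, against a C3-N2 distance of 1.39 Å at the product end of the path.

Next, the bonds. Bond orders are Wiberg bond orders in the IAO basis and charges are IAO charges, at B3LYP-D3(BJ)/def2-SVP. For the new bond I find C3-N2 with a bond order of 0.18 at the transition state, and C3-N2 stands at 11% of its change in bond order. The chain carries N9-C5 with a bond order of 1.28, C3-N7 with a bond order of 2.30 and C5-N2 with a bond order of 1.61. This is an early transition state. The path runs in one stage.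

Which end of the new bond shifts in charge? I read C3 with a charge of 0.11 e at the reactant end of the path, then C3 with a charge of 0.18 e at the transition state. At the other end I read N2 with a charge of -0.36 e at the reactant end of the path, then N2 with a charge of -0.35 e at the transition state.

On to the height. Unless something else is named, barriers are counted from the reactant at its lowest located minimum and given in free energy (low modes after Grimme, 1 atm), in the gas phase, at ωB97M-V/def2-TZVP//B3LYP-D3(BJ)/def2-SVP. The calculation gives a 4.6 kcal/mol barrier at ωB97M-V/def2-TZVP//B3LYP-D3(BJ)/def2-SVP in the gas phase, in free energy (low modes after Grimme, 1 atm), above the reactant at its lowest located minimum.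

Does a continuum solvent move that climb? At B3LYP-D3(BJ)/def2-SVP, in electronic energy, the SMD (solvation model based on density) continuum model of acetonitrile in place of the gas phase moves the barrier, counted from the reactant at its lowest located minimum, by 0.9 kcal/mol: the two values count as about the same.

Where does the step end? It ends with a -51.2 kcal/mol reaction energy at ωB97M-V/def2-TZVP//B3LYP-D3(BJ)/def2-SVP in the gas phase, in free energy (low modes after Grimme, 1 atm), between the reactant and the product, each at its lowest located minimum.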